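`C/[CH:3]=[CH:5]/[CH:4]=[CH2:9].O=C1NC(=O)[CH:7]=[CH:6]1`

The ring of atoms in which the bonds change has six members at the saddle point, C3, C5, C4, C9, C6 and C7, in the step `C/[CH:3]=[CH:5]/[CH:4]=[CH2:9].O=C1NC(=O)[CH:7]=[CH:6]1>>C[C@H:3]1[CH:5]=[CH:4][CH2:9][C@H:6]2C(=O)NC(=O)[C@@H:7]12`. Reading the drawing: C3 carries the methyl group, C9 is the methylene end of the chain, and C6 and C7 are the alkene carbons of the ring with the two carbonyl groups. The new bonds are C9-C6 and C3-C7. C9-C4, C5-C3 and C6-C7 each drop to a single bond, and C4-C5 rises to a double bond. As drawn, from left to right, this step is a Diels-Alder reaction. At the saddle point the shape is endo: the rest of the dienophile's ring, the ring that holds C6 and C7, points towards the diene's two inner carbons, C4 and C5.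

The saddle point and the minima on both sides were optimised at B3LYP-D3(BJ)/def2-SVP in the gas phase; every other level here is a single point on those structures. How high is the barrier at the geometry's own level? What does each other level give for the barrier and the reaction energy, and how far does each barrier lie from the reference?

What follows is electronic energy at B3LYP-D3(BJ)/def2-SVP in the gas phase, with each barrier counted from the separated molecules, wherever nothing else is named. The calculation gives a barrier of 4.4 kcal/mol at B3LYP-D3(BJ)/def2-SVP in the gas phase, in electronic energy, above the separated molecules. The step carries a -46.4 kcal/mol reaction energy at B3LYP-D3(BJ)/def2-SVP in the gas phase, in electronic energy, between the separate, relaxed molecules of the two sides.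

Now the other levels, one at a time, beginning with the basis set kept. Next in line stands a barrier of 16.5 kcal/mol at B3LYP/def2-SVP//B3LYP-D3(BJ)/def2-SVP in the gas phase, in electronic energy, above the separated molecules. The step there has a -36.2 kcal/mol reaction energy at B3LYP/def2-SVP//B3LYP-D3(BJ)/def2-SVP in the gas phase, in electronic energy, between the separate, relaxed molecules of the two sides. With B3LYP-D3(BJ)/def2-SVP as the reference, B3LYP/def2-SVP//B3LYP-D3(BJ)/def2-SVP gives a barrier, counted from the separated molecules, that is 12.1 kcal/mol higher, in electronic energy in the gas phase.

Now the basis set changes. This entry has a barrier of 4.4 kcal/mol at B3LYP-D3(BJ)/6-31G(d)//B3LYP-D3(BJ)/def2-SVP in the gas phase, in electronic energy, above the separated molecules. Beside it stands a -45.4 kcal/mol reaction energy at B3LYP-D3(BJ)/6-31G(d)//B3LYP-D3(BJ)/def2-SVP in the gas phase, in electronic energy, between the separate, relaxed molecules of the two sides. From B3LYP-D3(BJ)/def2-SVP to B3LYP-D3(BJ)/6-31G(d)//B3LYP-D3(BJ)/def2-SVP the barrier, counted from the separated molecules, moves by 0.0 kcal/mol: the two values count as about the same; both barriers are in electronic energy in the gas phase.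

That basis set stays for the next functional. Here the step has a barrier of 6.8 kcal/mol at M06-2X/6-31G(d)//B3LYP-D3(BJ)/def2-SVP in the gas phase, in electronic energy, above the separated molecules. With it comes a -51.7 kcal/mol reaction energy at M06-2X/6-31G(d)//B3LYP-D3(BJ)/def2-SVP in the gas phase, in electronic energy, between the separate, relaxed molecules of the two sides. With B3LYP-D3(BJ)/def2-SVP as the reference, M06-2X/6-31G(d)//B3LYP-D3(BJ)/def2-SVP gives a barrier, counted from the separated molecules, that is 2.4 kcal/mol higher, in electronic energy in the gas phase.

Another functional now, with the first basis set again. The entry is a barrier of 2.6 kcal/mol at PBE0-D3(BJ)/def2-SVP//B3LYP-D3(BJ)/def2-SVP in the gas phase, in electronic energy, above the separated molecules. Beside it stands a -56.4 kcal/mol reaction energy at PBE0-D3(BJ)/def2-SVP//B3LYP-D3(BJ)/def2-SVP in the gas phase, in electronic energy, between the separate, relaxed molecules of the two sides. With B3LYP-D3(BJ)/def2-SVP as the reference, PBE0-D3(BJ)/def2-SVP//B3LYP-D3(BJ)/def2-SVP gives a barrier, counted from the separated molecules, that is 1.8 kcal/mol lower, in electronic energy in the gas phase.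

Last comes one more functional, with a third basis set. The calculation here has a barrier of 11.1 kcal/mol at ωB97M-V/def2-TZVP//B3LYP-D3(BJ)/def2-SVP in the gas phase, in electronic energy, above the separated molecules. The step carries a -47.4 kcal/mol reaction energy at ωB97M-V/def2-TZVP//B3LYP-D3(BJ)/def2-SVP in the gas phase, in electronic energy, between the separate, relaxed molecules of the two sides. With B3LYP-D3(BJ)/def2-SVP as the reference, ωB97M-V/def2-TZVP//B3LYP-D3(BJ)/def2-SVP gives a barrier, counted from the separated molecules, that is 6.7 kcal/mol higher, in electronic energy in the gas phase.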